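What a forecaster could see in this case was the drawn structures, the bonds that change, the level, the medium and what was asked; what it could not see was any number from the calculation. The reaction as drawn is `[N-:1]=[N+:7]=[O:5].CN(C)C(=O)[C:4](C)=[CH2:2]>>CN(C)C(=O)[C@:4]1(C)[O:5][N:7]=[N:1][CH2:2]1`. As drawn, from left to right, this step is a 1,3-dipolar cycloaddition of nitrous oxide to an alkene. For the discussion that follows, partner A is `[N-:1]=[N+:7]=[O:5]`, which bears N1, O5 and N7, and partner B is `[CH2:2]=[C:4](C)C(=O)N(C)C`, which bears C2 and C4.

The drawing settles the connectivity. O5-C4 and N1-C2 form, and C4-C2 and O5-N7 drop to single bonds. The product holds a five-membered ring that runs through C4, O5, N7, N1 and C2. C2 is a methylene end, while C4 bears a methyl group and the dimethylamide group.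

The forecaster reasoned that partner A would be a reluctant dipole, with frontier orbitals far from those of an ordinary alkene. It reasoned that the empty orbital of partner B should be largest on C2 and that the methyl and amide groups on C4 should hinder the approach of O5. The forecaster expected N1-C2 to be the tight contact at the transition state and O5-C4 to be noticeably longer. The forecaster reasoned that two molecules becoming one would cost entropy, and it expected the free-energy barrier to stand above the electronic one. The forecaster judged that a moderately favourable ring closure set against a poor dipole would leave the transition state central.

The calculation now takes over, and unless something else is named, barriers are counted from the separated molecules and given in free energy (low modes after Grimme, 1 atm), in the gas phase, at ωB97M-V/def2-TZVP//B3LYP-D3(BJ)/def2-SVP. The step as a whole comes with a reaction energy that comes to 1.7 kcal/mol in free energy (low modes after Grimme, 1 atm) between the separate, relaxed molecules of the two sides at ωB97M-V/def2-TZVP//B3LYP-D3(BJ)/def2-SVP in the gas phase. For the frontier orbitals of the two molecules, the gap from the HOMO of partner A to the LUMO of partner B at B3LYP-D3(BJ)/def2-SVP, 8.9 eV, is larger than the gap from the HOMO of partner B to the LUMO of partner A at B3LYP-D3(BJ)/def2-SVP, 6.1 eV. The transition state can be taken apart into its two distorted partners, and the 34.5 kcal/mol of electronic energy to distort partner A, the 12.9 kcal/mol of electronic energy to distort partner B and the electronic interaction energy of -21.2 kcal/mol between them add up to the barrier of 26.2 kcal/mol in electronic energy above the separated molecules at B3LYP-D3(BJ)/def2-SVP in the gas phase. The step itself carries a barrier that comes to 44.3 kcal/mol in free energy (low modes after Grimme, 1 atm) above the separated molecules at ωB97M-V/def2-TZVP//B3LYP-D3(BJ)/def2-SVP in the gas phase. The blind forecast of 35.0 kcal/mol for the barrier in free energy (low modes after Grimme, 1 atm) above the separated molecules at ωB97M-V/def2-TZVP//B3LYP-D3(BJ)/def2-SVP in the gas phase came out 9.3 kcal/mol too low.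

The geometry of the saddle point is the next question. There the reacting atoms form a ring of five atoms, and the carbonyl group on C4 is s-cis, its oxygen on the same side of its bond to C4 as the double bond C4-C2. The optimised saddle point has O5-C4 measuring 2.16 Å at the transition state, and the path closes with O5-C4 measuring 1.44 Å at the product end of the path. The blind forecast of 2.45 Å for O5-C4 at the transition state came out 0.29 Å too long. The other forming bond comes with N1-C2 measuring 1.90 Å, and the path closes with N1-C2 measuring 1.46 Å at the product end of the path. On that distance, the blind forecast of 2.05 Å for N1-C2 at the transition state came out 0.15 Å too long, which counts as a hit.

Lengths alone leave open how far each bond has changed, and here by bond order is meant the Wiberg bond order in the IAO basis, by charge the IAO charge, at B3LYP-D3(BJ)/def2-SVP. The forming bonds show an O5-C4 bond order of 0.29 at the transition state and an N1-C2 bond order of 0.50. Within the two partners the same point has an O5-N7 bond order of 1.41, a C4-C2 bond order of 1.42 and an N1-N7 bond order of 2.05. Charge moves between the molecules as well: partner A has taken up 0.14 e of charge at the transition state, and partner B has given up 0.14 e of charge at the transition state. The calculation assigns a synchronicity of 0.77 at the transition state, and the path runs in one stage. Measured against the two ends of the path, O5-C4 stands at 32% of its change in bond order at the transition state, and N1-C2 stands at 50% of its change in bond order. The two forming bonds have made 41% of their change in bond order on average. The blind forecast that the transition state would be central holds: the transition state is central.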